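The structure is `CN1CCc2nc(C(=O)[NH:3][C@@H:9]3[CH2:1][C@@H:5]([C:8](NC(C)(C)C)=[O:2])[CH2:6][CH2:7][C@@H:4]3[NH:10]C(=O)c3cc4cc(Cl)ccc4[nH]3)sc2C1`. At the far end of the drawing, a methylated ring nitrogen sits in a saturated ring fused to a thiazole, and the thiazole carries an amide carbonyl whose nitrogen, N3, is bonded to C9 of a cyclohexane ring. From the opposite end, a chloroindole carboxamide reaches that ring through N10 on C4, while C5 carries C8, the carbonyl of a tert-butyl amide. A neural network potential named OrbMol v2 provided both geometries and energies. The moving part is the ring C9-C1-C5-C6-C7-C4, with C4 bonded back to C9. The step is a cyclohexane ring leaving its chair. In the chair, N3 on C9 is axial, C8 on C5 is equatorial and N10 on C4 is equatorial. Whether this chair is the lower of the two was not computed.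

The forecaster started from the bare cyclohexane ring and asked how the substituents would shift its chair-leaving cost and its twist-boat energy. N3 was read as carrying some strain against the axial hydrogens on C5 and C7, though a mild amount, as nitrogen is small and its heteroaryl amide can rotate away, and twisting was thought to relieve this as N3 became roughly isoclinal. C8 and N10 were expected to stay pseudo-equatorial, perhaps at some cost from new flagpole-like contacts around C5 and C4. The neighbouring cis amides on C9 and C4 were taken to share a hydrogen bond or a stacked dipole contact in the gas phase, which would help the starting minimum. The forecaster judged that the changing torsion about C9-C4 would strain that contact at the crest, with the flexible arms largely following, and that it could partly re-form in the twist-boat. These effects were thought to nearly cancel, relief of axial strain offsetting partial loss of the hydrogen bond. The forecast therefore put the barrier slightly above the parent ring's and the end state close to the parent's.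

The two minima are a chair and a twist-boat. The potential imitates ωB97M-V/def2-TZVPD. C5-C8 turns as well on the way. The total pucker of the ring goes from 0.57 Å in the chair to 0.59 Å at the top and to 0.78 Å in the twist-boat. Barriers count from the first minimum, in gas-phase electronic energy. The step carries a 9.9 kcal/mol barrier. The barrier is that of one starting conformer. The end lies 5.0 kcal/mol above the start. The end stands behind a return barrier of 4.9 kcal/mol. The other chair lies beyond this step and was not computed. The guess of 11.0 kcal/mol for the barrier proved 1.1 kcal/mol too high. For the end minus the start the guess, 5.0 kcal/mol, equals what was computed.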